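Notes to self on one acyl move: `CC[C:7](=[O:2])/[CH:1]=[C:8](/C)[O:5][C:3](=O)N(C)C>>CC/[C:7]([O:2][C:3](=O)N(C)C)=[CH:1]/[C:8](C)=[O:5]`. On the left, C3 carries a carbonyl oxygen and the dimethylamino group and is bonded to O5. O5 sits on C8, which also bears a methyl group and a double bond to C1. C1 is joined to C7, which bears the ethyl group and the ketone oxygen O2. On the right, C3 sits on O2, C7 holds the double bond to C1, and C8 is a methyl ketone.

As drawn, from left to right, this step is a 1,5-shift of an acyl group between the two oxygens of an enol ester of a 1,3-dicarbonyl compound.

So O2-C3 forms and O5-C3 breaks. C7-C1 rises to a double bond and C8-O5 rises to a double bond, while O2-C7 drops to a single bond and C1-C8 drops to a single bond.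

The forecaster reasoned that C3 would be a weak electrophile because the dimethylamino nitrogen would push electron density into its carbonyl. The forecaster mistakenly thought that the lone pairs of O2 would be tied into the conjugated enone, when in fact they lie in the carbonyl plane, orthogonal to the π system. O5 was expected to be a reasonable leaving group but not an excellent one. The forecaster pictured a tetrahedral-like C3 in a cyclic array and expected a costly climb.

The forecaster reasoned that each side would have one enol ester double bond conjugated to a ketone. An ethyl group on the alkene carbon should help the double bond marginally beyond what a methyl group does, and the methyl ketone should be slightly less stabilised than the ethyl ketone. These effects should nearly cancel, and that should leave the product very slightly downhill.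

Time for numbers. The level is ωB97M-V/def2-TZVP//B3LYP-D3(BJ)/def2-SVP in the gas phase and the energies are given in electronic energy, unless something else is named; a barrier is counted from the reactant at its lowest located minimum. The calculation gives a barrier of 23.0 kcal/mol in electronic energy above the reactant at its lowest located minimum at ωB97M-V/def2-TZVP//B3LYP-D3(BJ)/def2-SVP in the gas phase. The blind forecast of 29.0 kcal/mol for the barrier in electronic energy above the reactant at its lowest located minimum at ωB97M-V/def2-TZVP//B3LYP-D3(BJ)/def2-SVP in the gas phase was 6.0 kcal/mol too high.

That is one saddle point, and I want each way of quoting its height in one place. First comes a barrier of 22.1 kcal/mol in electronic energy with zero-point energy above the reactant at its lowest located minimum at ωB97M-V/def2-TZVP//B3LYP-D3(BJ)/def2-SVP in the gas phase. Next comes a barrier of 21.8 kcal/mol in enthalpy above the reactant at its lowest located minimum at ωB97M-V/def2-TZVP//B3LYP-D3(BJ)/def2-SVP in the gas phase.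

The free energy of activation is the free-energy difference between the saddle point and the reactant minimum, the quantity that enters a rate. For this step the ladder reaches a barrier of 22.6 kcal/mol in free energy (harmonic, 1 atm) above the reactant at its lowest located minimum at ωB97M-V/def2-TZVP//B3LYP-D3(BJ)/def2-SVP in the gas phase. The low-mode treatment brings a barrier of 22.5 kcal/mol in free energy (low modes after Grimme, 1 atm) above the reactant at its lowest located minimum at ωB97M-V/def2-TZVP//B3LYP-D3(BJ)/def2-SVP in the gas phase. Last stands the standard state, with a barrier of 22.6 kcal/mol in free energy (harmonic, 1 M) above the reactant at its lowest located minimum at ωB97M-V/def2-TZVP//B3LYP-D3(BJ)/def2-SVP in the gas phase and a barrier of 22.5 kcal/mol in free energy (low modes after Grimme, 1 M) above the reactant at its lowest located minimum at ωB97M-V/def2-TZVP//B3LYP-D3(BJ)/def2-SVP in the gas phase.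

Now I keep the geometries and swap the method. Keeping the structures of the saddle point and of the minima on both sides as B3LYP-D3(BJ)/def2-SVP gave them, the barrier in electronic energy above the reactant at its lowest located minimum in the gas phase is 21.2 kcal/mol at B3LYP-D3(BJ)/def2-SVP, 20.6 kcal/mol at B3LYP/6-31G(d), 25.3 kcal/mol at M06-2X/6-311+G(d,p), 23.9 kcal/mol at ωB97X-D/def2-TZVP and 23.0 kcal/mol at ωB97M-V/def2-TZVP. Set against the method that made the geometries, in electronic energy in the gas phase, the change from B3LYP-D3(BJ)/def2-SVP to B3LYP/6-31G(d)//B3LYP-D3(BJ)/def2-SVP moves the barrier, counted from the reactant at its lowest located minimum, by 0.6 kcal/mol, which counts as about the same. Then in electronic energy in the gas phase, the change from B3LYP-D3(BJ)/def2-SVP to M06-2X/6-311+G(d,p)//B3LYP-D3(BJ)/def2-SVP raises the barrier, counted from the reactant at its lowest located minimum, by 4.1 kcal/mol. Then in electronic energy in the gas phase, the change from B3LYP-D3(BJ)/def2-SVP to ωB97X-D/def2-TZVP//B3LYP-D3(BJ)/def2-SVP raises the barrier, counted from the reactant at its lowest located minimum, by 2.7 kcal/mol.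

Where does the step lead? The path ends with a 0.3 kcal/mol reaction energy in electronic energy between the minima at the two ends of the path at ωB97M-V/def2-TZVP//B3LYP-D3(BJ)/def2-SVP in the gas phase. The same path carries a 0.4 kcal/mol reaction energy in electronic energy between the minima at the two ends of the path at B3LYP-D3(BJ)/def2-SVP in the gas phase. The two sides come to a 0.3 kcal/mol reaction energy in electronic energy between the separate, relaxed molecules of the two sides at ωB97M-V/def2-TZVP//B3LYP-D3(BJ)/def2-SVP in the gas phase. The blind forecast of -0.5 kcal/mol for the reaction energy in electronic energy between the separate, relaxed molecules of the two sides at ωB97M-V/def2-TZVP//B3LYP-D3(BJ)/def2-SVP in the gas phase was 0.8 kcal/mol too low, which counts as a hit.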